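`COc1ccc([CH:7]=[N+:6]=[N-:8])cc1.FC(F)(F)[C:9]#[CH:4]`

The bonds you have to make are C7-C9 and N8-C4, and you can find both in this reaction: `COc1ccc([CH:7]=[N+:6]=[N-:8])cc1.FC(F)(F)[C:9]#[CH:4]>>COc1ccc([C@H:7]2[N:6]=[N:8][CH:4]=[C:9]2C(F)(F)F)cc1`. As drawn, from left to right, this step is a 1,3-dipolar cycloaddition of a diazo compound to an alkyne.

What are the two molecules? On the left you have `COc1ccc([CH:7]=[N+:6]=[N-:8])cc1`, a benzene ring with a methoxy group on one carbon and, para to it, the diazo carbon C7. C7 carries one hydrogen and a double bond to N6; N6 bears the formal plus charge, and the terminal nitrogen N8 bears the formal minus charge. The partner, `[CH:4]#[C:9]C(F)(F)F`, is a terminal alkyne: C4 carries its hydrogen, and C9 carries the trifluoromethyl group.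

Which end goes where? C7 bonds to C9, the alkyne carbon with the trifluoromethyl group, and N8 bonds to C4, the alkyne carbon with the hydrogen. What do you get? The product `COc1ccc([C@H:7]2[N:6]=[N:8][CH:4]=[C:9]2C(F)(F)F)cc1` has a five-membered ring made of C7, N6, N8, C4 and C9. In it, C7-N6 drops to a single bond, and C9-C4, a triple bond in the alkyne, is a double bond. The drawing shows N6 and N8 free of formal charges. C7 now holds four different neighbours, namely its hydrogen, the benzene ring, N6 and C9, and the drawing gives it one definite configuration.

The barriers told here are electronic energies, all at B3LYP-D3(BJ)/def2-SVP; barriers are heights above the separated molecules; nothing was optimised in a solvent model: the gas-phase geometries are kept, and the energy in such a model is computed on them as they are. This step's barrier stands at 5.4 kcal/mol in the gas phase and at 6.0 kcal/mol in a conductor-like polarizable continuum model of toluene, and the shift is +0.6 kcal/mol. With 739 steps of this class counted, the shifts centre on a median of +1.0 kcal/mol, with eight of ten inside +0.1 kcal/mol to +1.7 kcal/mol; this step, itself counted, lies within that span. Where a further step of this class comes in, to get the barrier in the conductor-like model of toluene, add 1.0 kcal/mol to the one in the gas phase, plus or minus 0.9 kcal/mol (so far does the span reach from its median); the margin speaks of the shift alone and leaves open whether the continuum model is right; with 0.9 kcal/mol of margin on 1.0 kcal/mol, eight cases of ten share the sign of the shift, while its size runs from +0.1 kcal/mol to +1.7 kcal/mol: which way is settled, how far is not. Worked through for this step, 5.4 kcal/mol plus 1.0 kcal/mol equals 6.4 kcal/mol; computed in the conductor-like model of toluene, the barrier is 6.0 kcal/mol, a distance of 0.4 kcal/mol, inside the margin; had nothing been added, 0.6 kcal/mol would lie between the two.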